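`O=[C:7]=[C:1](F)F.Cl[C:3]#[CH:8]>>O=[C:7]1[C:1](F)(F)[CH:8]=[C:3]1Cl`

`O=[C:7]=[C:1](F)F.FC(F)(F)[C:3]#[CH:8]>>O=[C:7]1[C:1](F)(F)[CH:8]=[C:3]1C(F)(F)F`

One class holds both reactions shown: taken from left to right as drawn, either one is a [2+2] cycloaddition of a ketene with an alkyne to a cyclobutenone.

One swap between the two drawings: the chloro member has a chlorine atom on C3, and the trifluoromethyl member has a trifluoromethyl group there. Left-hand side, both members: two separate molecules. One is the ketene `O=[C:7]=[C:1](F)F`, with C7 double-bonded to the oxygen and to C1, and C1 carrying the two fluorines. The other is the terminal alkyne, `[CH:8]#[C:3]Cl` in the chloro member and `[CH:8]#[C:3]C(F)(F)F` in the trifluoromethyl member, with the triple bond C3-C8 and the hydrogen on C8. Right-hand side: one molecule, `O=[C:7]1[C:3](Cl)=[CH:8][C:1]1(F)F` for the chloro member and `O=[C:7]1[C:3](C(F)(F)F)=[CH:8][C:1]1(F)F` for the trifluoromethyl member, with a four-membered ring of C7, C1, C8 and C3. Bonds, same in both: C1-C8 and C7-C3 are new, present on the right and absent on the left. C1-C7 drops to a single bond. C3-C8, triple on the left, is a double bond in the ring. No atom leaves, and no bond is gone outright. Position of the swapped group: directly on C3, on each side, and C3 is an atom whose bonds change. In the chloro member the chlorine itself is the atom on C3. In the trifluoromethyl member the group's own carbon is, with its three fluorines one bond beyond it.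

Neither the kind of energy nor the level changes: each number is an electronic reaction energy at B3LYP-D3(BJ)/def2-SVP; one definition serves both members: right-hand side less left-hand side, taken between the separate, relaxed molecules of the two sides; structures are not part of the comparison: reactants and products are the gas-phase ones in both media; two reaction energies within 1.0 kcal/mol of each other are too close to call; otherwise the more negative one is named as the lower.

The chloro member has a reaction energy of -77.6 kcal/mol in the gas phase, the trifluoromethyl member one of -73.6 kcal/mol; the difference comes to 4.0 kcal/mol, and the lower value belongs to the chloro member.

For the reaction energy in a conductor-like polarizable continuum model of toluene the calculation returns -78.2 kcal/mol for the chloro member and -74.3 kcal/mol for the trifluoromethyl member, so that the chloro member lies 3.9 kcal/mol lower.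

Run the trifluoromethyl member's reaction forwards and the chloro member's backwards, on paper: the energy of that exchange is the trifluoromethyl member's reaction energy less the chloro member's.

Between the gas phase and the conductor-like model of toluene the shifts in reaction energy are -0.6 kcal/mol for the chloro member, -0.7 kcal/mol for the trifluoromethyl member; the difference reads +4.0 kcal/mol in the gas phase and +3.9 kcal/mol in the conductor-like model of toluene and so changes by 0.1 kcal/mol.

The count for this class covers 63 pairs built from 55 reactions: a pair's difference changes by a median of 0.3 kcal/mol, against 0.5 kcal/mol for a reaction energy alone, both as sizes; in eight pairs out of ten the change is 0.9 kcal/mol or less; a lower member is named in the gas phase in 57 pairs; in the conductor-like model of toluene that member stays lower in 54, gives way in none, and the call is too close in 3; this pair is part of that count.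

For a pair of the class that was not counted, take the difference as it stands in the gas phase and use that value in the conductor-like model of toluene: eight pairs out of ten stay within 0.9 kcal/mol; the ranking is kept in 54 of 57 ranked pairs; single reaction energies are shifted more, but less than twice as much: 0.5 kcal/mol against 0.3 kcal/mol in the median; agreement between the two settings is counted; the accuracy of the continuum model is a separate matter.

Carried over unchanged, this pair's difference would be off by 0.1 kcal/mol, within the 0.9 kcal/mol allowed; the chloro member stays the lower member, in the gas phase and in the conductor-like model of toluene.

How often such an estimate holds was counted on some computed cases of the class; for further cases it may hold less often.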